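Bonds to make and break in `Clc1cccc([C:1]2=[CH:9][C@H:5]3[CH:2]=[CH:4][C@@H:6]2[CH2:7][CH2:8]3)c1>>Clc1cccc(-[c:1]2[cH:9][cH:5][cH:2][cH:4][cH:6]2)c1.[CH2:7]=[CH2:8]`: C5-C8 and C6-C7 break, and C7-C8 rises to a double bond.

As drawn, from left to right, this step is a retro-Diels-Alder loss of an alkene from a bicyclooctadiene to an arene.

Left side: one molecule, a bicyclooctadiene whose two bridgehead carbons are C5 and C6. Three bridges of two carbons each join those bridgeheads. One bridge is C9 and C1, with C9 on C5 and C1 on C6, drawn as the double bond C9-C1. Another is C2 and C4, with C2 on C5 and C4 on C6, drawn as the double bond C4-C2. The saturated bridge is C8 and C7, with C8 on C5 and C7 on C6.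

Right side: two molecules. One is ethene, made of C7 and C8 alone. The other is a chlorobiphenyl, and its new six-membered ring runs C1, C9, C5, C2, C4, C6. C5-C9, C5-C2, C1-C6 and C6-C4 are drawn single on the left and are ring bonds of the arene on the right. C9-C1 and C4-C2 are ring bonds of that arene as well. No pair of atoms that is unbonded on the left is bonded on the right.

At the reacting atoms: C1 carries the chlorophenyl ring, with the chlorine meta to the link. C5 and C6 each bear one hydrogen, and so do C9, C2 and C4. C7 and C8 are methylene carbons, with two hydrogens each.

All energies are electronic energies in the gas phase; each reaction energy is taken between the separate, relaxed molecules of the two sides; both levels are run on one set of geometries, from B3LYP-D3(BJ)/def2-SVP.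

The reaction energy of this step is -1.8 kcal/mol at B3LYP-D3(BJ)/def2-SVP, 1.5 kcal/mol at ωB97M-V/def2-TZVP; the shift is +3.3 kcal/mol; so the reaction energy changes sign with the level.

For this class (149 counted steps), the same change of level shifts the reaction energy by +3.6 kcal/mol in the median, by +2.4 kcal/mol to +5.3 kcal/mol in eight of ten; among those counted, this step lies inside that span.

For a further step of this class, add 3.6 kcal/mol to its reaction energy at B3LYP-D3(BJ)/def2-SVP to estimate the one at ωB97M-V/def2-TZVP, with a margin of 1.7 kcal/mol, that span's farthest reach from its median; it is the shift's spread that the margin measures: how near either level comes to the true value is another matter.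

This step by the rule: -1.8 kcal/mol plus 3.6 kcal/mol comes to 1.8 kcal/mol; the value computed at ωB97M-V/def2-TZVP is 1.5 kcal/mol, a gap of 0.3 kcal/mol, inside the margin.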